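The forecaster could see the two drawn structures, the list of bonds that change, and the method that was to be used. It could see no energy, no distance and no bond order of the path itself.

What do the structures show? The reactant `CO[C:8]1([C:7]#N)[NH:5][CH:2]1N` is a three-membered ring of C8, N5 and C2. C8 carries a methoxy group and the cyano group, whose carbon is C7, and C2 carries an amino group. In the product `[H]/[N:5]=[C:8](/OC)[CH:2](N)[C:7]#N` the ring is gone. C2-N5 breaks, C8-C7 breaks, and C2-C7 forms, so the cyano group has moved from one ring carbon to the other.

How did the forecast reach a barrier? The forecaster reasoned that the amino group would steady positive charge on C2 as the ring opened. It thought that the lone pair on N5 and the methoxy group would push the cyano group off C8 toward C2. The forecaster argued that opening the small ring should ease the cleavage, but that a cyano group should migrate reluctantly. It reasoned that the charge separation of a bridged arrangement would find no support from a surrounding medium.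

How did it reach the geometry? The forecaster thought that the ring should be largely open before C2 could accept the migrating carbon. It expected the new bond to be still long, with the cyano group bridging the two carbons. Breaking and forming were both expected to be partly advanced, so the forecaster pictured a central transition state.

Where do the atoms stand at the saddle point? The reacting atoms form a ring of four, and the optimised structure has a C2-N5 distance of 2.33 Å at the transition state, set against a C2-N5 distance of 1.48 Å at the reactant end of the path. On this ring bond: the blind forecast of 2.05 Å for C2-N5 at the transition state was 0.28 Å too short.

What of the bond that is to be made? For the migrating carbon the calculation finds a C2-C7 distance of 2.47 Å, while the finished bond shows a C2-C7 distance of 1.49 Å at the product end of the path. The blind forecast of 2.15 Å for C2-C7 at the transition state was 0.32 Å too short.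

How far has each bond come? A word on definitions is due here: the bond orders are of Wiberg's kind, in the IAO basis and the charges are IAO charges. By that count, C2-N5 stands at 83% of its change in bond order at the transition state, and C8-C7 stands at 56% of its change in bond order. For the new bond, C2-C7 stands at 4% of its change in bond order. As a mean, on average the three forming and breaking bonds stand at 48% of their change in bond order. Concerning the place of the saddle point on the path, the blind forecast that the transition state would be central holds: the saddle point is central.

Which motion carries the system over the top? The saddle point has a single imaginary frequency of 444i cm-1, and C8-C7 makes up 91% of the stretching of the three forming and breaking bonds in the imaginary mode.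

How high is the climb? The convention for energies comes in now: unless something else is named, an energy here is an electronic energy at B3LYP-D3(BJ)/def2-SVP in the gas phase, and a barrier is counted from the minimum at the reactant end of the path. The computed path has a barrier in electronic energy above the minimum at the reactant end of the path at B3LYP-D3(BJ)/def2-SVP in the gas phase that comes to 45.0 kcal/mol. Against that value, the blind forecast of 33.0 kcal/mol for the barrier in electronic energy above the minimum at the reactant end of the path at B3LYP-D3(BJ)/def2-SVP in the gas phase was 12.0 kcal/mol too low.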